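Let us begin with what the drawing gives us, and put the ethyl member on the board: `CC[C:8]#[N+:4][CH2-:6].C[C:5](C)=[CH:7]CC#N>>CC[C:8]1=[N:4][CH2:6][C:5](C)(C)[C@H:7]1CC#N`. In the dipole, C8 carries the ethyl group and is joined to N4, and N4 is joined to the methylene end, C6. On the alkene, C5 carries two methyl groups, while C7 carries a hydrogen and the cyanomethyl arm. Two bonds form, C8-C7 and C6-C5, and the product `CCC1=NCC(C)(C)[C@H]1CC#N` has a five-membered ring.

The other member starts from `[CH:8]#[N+:4][CH2-:6]`, with a hydrogen in place of the ethyl group and an identical alkene. The one change we have made sits directly on C8, an atom that gains a bond.

What should that do? The forecaster pictured the dipole with hydrogen on C8 as already bent and close to its bonding shape. Ethyl on C8 should donate electron density and spread the positive character of that carbon over more atoms. The forecaster argued that this would give a more settled starting molecule, one that would cost more to bend. The ethyl group would also have to turn aside from the approaching C7 and add a penalty. The forecaster concluded that the hydrogen member would have the lower barrier, and it put a definite size on the gap.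

Unless something else is named, barriers are counted from the separated molecules and given in electronic energy, in the gas phase, at ωB97M-V/def2-TZVP//B3LYP-D3(BJ)/def2-SVP. Turning to the two barriers, the blind forecast that the hydrogen member would have the lower barrier does not hold: the barrier in electronic energy above the separated molecules at ωB97M-V/def2-TZVP//B3LYP-D3(BJ)/def2-SVP in the gas phase for the hydrogen member, 9.1 kcal/mol, is higher than that for the ethyl member, 6.6 kcal/mol. In the calculation, the barrier in electronic energy above the separated molecules at ωB97M-V/def2-TZVP//B3LYP-D3(BJ)/def2-SVP in the gas phase of the ethyl member lies 2.5 kcal/mol below that of the hydrogen member. On the size of the gap, the blind forecast of 2.5 kcal/mol for the gap by which the hydrogen member would lie below the other, both barriers taken in electronic energy above the separated molecules at ωB97M-V/def2-TZVP//B3LYP-D3(BJ)/def2-SVP in the gas phase, came out 5.0 kcal/mol too large.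

Now we look at each transition state. We ask about C8-C7, the new bond at the atom we changed, and then about C6-C5. The bond orders are of Wiberg's kind, in the IAO basis, at B3LYP-D3(BJ)/def2-SVP. Setting the two saddle points side by side, the two members are about the same in the C8-C7 distance, the mean share of their change in bond order that the two forming bonds have made and the synchronicity, all at the transition state. For the second bond, C6-C5 at the transition state of the ethyl member, 2.44 Å, is longer than that bond at the transition state of the hydrogen member, 2.39 Å.

Next we take each member on its own terms. C8-C7 at the transition state of the ethyl member, 2.42 Å, and C6-C5, 2.44 Å, are about the same, and at the transition state of the ethyl member, C6-C5 and C8-C7 are about equally far along. Moving to the other structure, C8-C7 at the transition state of the hydrogen member, 2.42 Å, and C6-C5, 2.39 Å, are about the same, and at the transition state of the hydrogen member, C6-C5 and C8-C7 are about equally far along. Where do these saddle points sit on the path? The transition state is early in both members.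

We still have to see where the step ends, at the cyclic imine. There, the reaction energy in electronic energy between the separate, relaxed molecules of the two sides at ωB97M-V/def2-TZVP//B3LYP-D3(BJ)/def2-SVP in the gas phase for the ethyl member, -77.4 kcal/mol, is lower than that for the hydrogen member, -74.3 kcal/mol. One last look at the barriers, now on the geometries' own footing: the barrier in electronic energy above the separated molecules at B3LYP-D3(BJ)/def2-SVP in the gas phase for the ethyl member, 3.2 kcal/mol, is lower than that for the hydrogen member, 6.1 kcal/mol.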